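Student: How high is the climb when these two molecules close a ring, and what does the transition state look like?

Tutor: The forecaster's first thought was that an aldehyde of this kind should be a reluctant partner for a diene. Before I go on with that reasoning, let us name the players: partner A is `[CH2:8]=[CH:7]/[CH:6]=[CH:5]/Br`, which bears C5, C6, C7 and C8, and partner B is `CC(C)[CH:9]=[O:2]`, which bears O2 and C9. As drawn, C5 carries the bromine and C8 is the methylene end of the four-carbon chain, while C9 is the carbonyl carbon with the isopropyl group on it. The product `CC(C)[C@H:9]1[O:2][CH2:8][CH:7]=[CH:6][C@@H:5]1Br` contains a six-membered ring with one oxygen in it. To get there, C5-C9 forms and C8-O2 forms. Inside the chain, C6-C7 rises to a double bond, while C5-C6 drops to a single bond and C7-C8 drops to a single bond. The carbonyl bond C9-O2 drops to a single bond as well.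

Now the forecast. The forecaster reasoned that nothing on the carbonyl group would make it eager to accept the diene. It thought the isopropyl group would donate a little and would take up room. The forecaster judged that bromine on the chain end would push and pull electrons to about equal effect, so that it would help in neither direction. It also reasoned that joining the two substituted carbons would bring bromine and the isopropyl group close to each other, and that this would add to the cost. With no acid to assist, the forecaster expected a demanding climb. For the geometry, the forecaster pictured the carbon-oxygen contact at the open methylene end as the tighter of the two, and it expected the carbon-carbon contact to stay the more stretched. The forecaster argued that such a climb paired with a moderate release of energy should place the transition state about midway along the way.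

Let us walk through the calculation in the same sequence, geometry at the start. The reacting atoms form a ring of six atoms at the saddle point, in the exo arrangement. The optimised saddle point has C5-C9 at 2.11 Å at the transition state. The forecast of 2.22 Å for C5-C9 was 0.11 Å too long, which counts as a hit. At the other end of the chain we find C8-O2 at 1.96 Å. For this carbon-oxygen contact, the forecast of 2.08 Å for C8-O2 was 0.12 Å too long, which counts as a hit. For scale, the finished ring shows C5-C9 at 1.54 Å at the product end of the path and C8-O2 at 1.41 Å.

How far have the bonds come by then? A word on terms: by bond order is meant the Wiberg bond order in the IAO basis, by charge the IAO charge, at B3LYP-D3(BJ)/def2-SVP. In these terms, C5-C9 has covered 44% of the way to its product bond order at the transition state, and C8-O2 has covered 40% of the way to its product bond order. On average the two forming bonds stand at 42% of their change in bond order. On the place of the saddle point along the way, the blind forecast that the transition state would be central holds: this is a central transition state.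

What remains is your question about the height. A convention is needed here: energies are given in electronic energy at PBE0-D3(BJ)/def2-TZVP//B3LYP-D3(BJ)/def2-SVP in the gas phase, unless something else is named, and a barrier is counted from the separated molecules. Splitting the climb into its parts, the 27.3 kcal/mol of electronic energy to distort partner A, the 13.3 kcal/mol of electronic energy to distort partner B and the electronic interaction energy of -18.6 kcal/mol between them add up to the barrier of 22.0 kcal/mol in electronic energy above the separated molecules at B3LYP-D3(BJ)/def2-SVP in the gas phase. The ring closure as a whole comes with a -30.3 kcal/mol reaction energy in electronic energy between the separate, relaxed molecules of the two sides at PBE0-D3(BJ)/def2-TZVP//B3LYP-D3(BJ)/def2-SVP in the gas phase. With the refined energies the computation arrives at a barrier of 23.3 kcal/mol in electronic energy above the separated molecules at PBE0-D3(BJ)/def2-TZVP//B3LYP-D3(BJ)/def2-SVP in the gas phase. Regarding that height, the blind forecast of 32.0 kcal/mol for the barrier in electronic energy above the separated molecules at PBE0-D3(BJ)/def2-TZVP//B3LYP-D3(BJ)/def2-SVP in the gas phase was 8.7 kcal/mol too high.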